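From `CC[C:8](=[CH2:3])[CH2:2][O:1][S@@:4](C)=O>>CC[C:8]([CH2:3][S@:4](C)(=O)=[O:1])=[CH2:2]` you read the bonds to make and break: C3-S4 to make, C2-O1 to break.

As drawn, from left to right, this step is a [2,3] rearrangement of an allyl sulfinate to an allyl sulfone.

What is the starting molecule? In the sulfinate, O1 links S4 to the methylene carbon C2, and S4 also bears a methyl group and a second oxygen, doubly bonded. C2 is bonded to C8, which carries an ethyl group and a double bond to the terminal methylene carbon C3. And the product? In the sulfone, you find S4 bonded to C3 and bearing a methyl group and two doubly bonded oxygens, O1 among them. C3-C8 drops to a single bond, C8-C2 rises to a double bond, and O1-S4 rises to a double bond. At the saddle point, O1, S4, C3, C8 and C2 form a ring of five atoms.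

Every barrier is taken from the reactant at its lowest located minimum; nothing was optimised in a solvent model: the gas-phase geometries are kept, and the energy in such a model is computed on them as they are; every barrier here is an electronic energy at B3LYP-D3(BJ)/def2-SVP.

In a conductor-like polarizable continuum model of acetonitrile this step's barrier is 32.5 kcal/mol; in the SMD (solvation model based on density) continuum model of acetonitrile it is 33.1 kcal/mol: the change of model shifts the barrier by +0.6 kcal/mol.

With 96 steps of this class counted, the shift of the barrier has +0.5 kcal/mol as its median and +0.3 kcal/mol to +0.9 kcal/mol as the span of eight in ten; this step belongs to those counted and lies within that span.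

When a further step of the class is taken up, to get the barrier in the SMD model of acetonitrile, add 0.5 kcal/mol to the one in the conductor-like model of acetonitrile; the margin that goes with the estimate is 0.4 kcal/mol (so far does the span reach from its median); the margin speaks of the shift alone and leaves open whether either model is right; more than half of the median shift is margin here (0.4 kcal/mol of 0.5 kcal/mol): the direction carries to a further step, the size much less so.

On the present step 32.5 kcal/mol plus 0.5 kcal/mol comes out at 33.0 kcal/mol; in the SMD model of acetonitrile the calculation finds 33.1 kcal/mol; the gap, 0.1 kcal/mol, lies inside the margin; with nothing added the gap would be 0.6 kcal/mol.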